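In the drawing `C[C@@H:1]1[C:7](c2cccc([N+](=O)[O-])c2)=[CH:4][CH2:3][S:5]1(=O)=O>>C/[CH:1]=[C:7](\c1cccc([N+](=O)[O-])c1)[CH:4]=[CH2:3].O=[S:5]=O`, C1 carries a methyl group and one hydrogen, and it is a stereocentre. Its ring neighbour C7 carries a phenyl ring with a nitro group at the meta position. C4 bears one hydrogen and is joined to C7 by a carbon-carbon double bond, the only one in the ring. C3 is a methylene group with two hydrogens and no substituent. S5 is bonded to C1 and to C3 and carries two oxygens, each drawn with a double bond.

The starting molecule is a five-membered ring of four carbons and one sulfur, with the aryl group and the methyl group on neighbouring ring carbons.

In the reaction, C1-S5 breaks and C3-S5 breaks, and the sulfur leaves with its two oxygens as sulfur dioxide. At the carbons, C1-C7 rises to a double bond, C4-C3 rises to a double bond, and C7-C4 drops to a single bond. The ring is gone, and what remains of it is an open-chain diene. C1 is no longer a stereocentre and now belongs to a stereogenic double bond, while C3 has become a methylene end.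

Of this reaction's class 34 reactions are computed by us and summarised on a card (the numbers of one class's reactions, counted together); each is, as drawn, a cheletropic loss of sulfur dioxide from a 3-sulfolene to a diene; without exception they start from a 2-methyl-3-sulfolene with a group at position 3, or a 2-phenyl-3-sulfolene with a group at position 3 or 4; of each the card counts the path that forms the new stereogenic double bond in the (Z) form. The setting: electronic energy, ωB97M-V/def2-TZVP//B3LYP-D3(BJ)/def2-SVP, the gas phase; a barrier is measured from the minimum at the reactant end of the path. The card's barriers have a median of 33.0 kcal/mol; eight of ten lie between 31.9 kcal/mol and 37.2 kcal/mol. With each member left out in turn, the median of the others misses its barrier by 1.5 kcal/mol on the mean and comes within two kcal/mol for 74% of them. Estimated from the other members alone, this reaction's barrier is 33.0 kcal/mol. Computed for this reaction itself, the barrier is 32.3 kcal/mol. Of the card's barriers eight in ten fill a range, and this one lies inside it. At 0.7 kcal/mol too high, the estimate's miss is smaller than the card's mean error of 1.5 kcal/mol. For the two breaking bonds the card keeps two counts: one of the shorter and one of the longer in each reaction; at the saddle point, eight of ten of the card's reactions show the shorter breaking bond (C1-S5 here) at 2.17 Å to 2.29 Å; estimate 2.21 Å, calculation 2.21 Å; eight of ten of the card's reactions show the longer breaking bond (C3-S5 here) at 2.36 Å to 2.52 Å; estimate 2.41 Å, calculation 2.38 Å.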